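In the reaction `CC[C:9](C)=[C:7]=O.BrC=[C:5]=[O:8]>>CC[C@@:9]1(C)[C:7](=O)[O:8]/[C:5]1=C\Br`, the bonds to be made are C9-C5 and C7-O8, and both form in the same step. Nothing breaks outright: C9-C7 drops to a single bond and C5-O8 drops to a single bond, so each reactant gives up one double bond. Each reactant is a ketene, with a central carbon held by two double bonds. In `CC[C:9](C)=[C:7]=O` that carbon is C7: one double bond runs to C9, which bears the ethyl and the methyl group, and the other runs to an oxygen. In `[O:8]=[C:5]=CBr` the central carbon is C5: one double bond runs to O8, and the other runs to the carbon that bears bromine and a hydrogen. The two molecules spend different double bonds. The ethyl-bearing molecule spends its carbon-carbon double bond, C9-C7; the bromine-bearing molecule spends its carbon-oxygen double bond, C5-O8. The double bond from C7 to its oxygen stays intact, and so does the double bond from C5 to the bromine-bearing carbon.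

The product `CC[C@@:9]1(C)[C:7](=O)[O:8]/[C:5]1=C\Br` contains a four-membered ring of three carbons and one oxygen. Going round it, C9 is bonded to C7, C7 to O8, O8 to C5, and C5 back to C9. C7 carries a carbonyl oxygen outside the ring and is bonded to O8, which makes an ester link within the ring. C5 holds a double bond outside the ring. C9 now has four different groups, the ethyl group, the methyl group, C7 and C5, so it is a stereocentre, and the product is drawn as one of its two mirror forms. The double bond outside the ring is drawn with one defined geometry.

The question now is how high the barrier of this step stands.

Energies are electronic, at B3LYP-D3(BJ)/def2-SVP; the barrier is counted from the complex of the two partners; each number in a solvent rests on single points at the gas-phase geometries and is set against the gas phase; 0.5 kcal/mol or less counts as about the same. The calculation gives a barrier of 14.9 kcal/mol in the gas phase. The bromine atom stays on its carbon throughout, outside the ring. The conductor-like model lowers the barrier by 8.6 kcal/mol in acetonitrile and lowers it by 4.5 kcal/mol in toluene. SMD lowers the barrier by 8.2 kcal/mol in acetonitrile and lowers it by 3.5 kcal/mol in toluene. O8 is the oxygen that entered with the bromine-bearing molecule, and it ends up inside the ring. The two continuum models part most for toluene: SMD gives a barrier 1.0 kcal/mol higher than the conductor-like model. Charges are IAO charges. As drawn, the labelled atoms are C9, the carbon bearing the ethyl and methyl groups, C7 and C5, the two central ketene carbons, and O8, the oxygen on C5; at them C9-C5 and C7-O8 form, and C9-C7 and C5-O8 drop to single bonds. At the transition state the labelled atoms bear 0.13 e more charge, signs aside, than at the reactant end of the path. Take 100 steps computed alike whose labelled atoms bear over 0.10 e more charge, signs aside, at the transition state: acetonitrile in the conductor-like model lowers the barrier in 64 of them, leaves it about the same in 20 and raises it in 16; this step is among the 64 with the lower barrier; in SMD acetonitrile lowers this step's barrier.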